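`N#[C:8][c:5]1c(N)n(-c2ccc3ccccc3n2)[n:4][c:7]1-[c:2]1[cH:6]cc(Cl)c[c:9]1[Cl:3]`

The core of this molecule is a five-membered pyrazole ring, and a single bond joins its carbon C7 to the carbon C2 of a six-membered phenyl ring. That phenyl ring also holds a chlorine on the carbon opposite C2. The pyrazole carries an amino group, and its ring nitrogen bonded to N4 carries a quinolinyl group, attached through the carbon next to the quinoline nitrogen. The drawing reads `N#[C:8][c:5]1c(N)n(-c2ccc3ccccc3n2)[n:4][c:7]1-[c:2]1[cH:6]cc(Cl)c[c:9]1[Cl:3]`. The moving part is the bond C7-C2, and each ring turns about it as a unit. What happens here is a biaryl-type turn through the plane. An answer begins by naming the atoms that flank this bond. Next to the axis, C5 bears a cyano group, N4 is bare, C9 bears a chlorine and C6 bears a hydrogen. In the flat form C5 lines up with C6, and N4 with C9. All the energies and distances given below come from one calculation along this path. The source is the neural network potential OrbMol v2.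

Working blind from the drawing, the forecaster first asked which flat form the turn must pass through, and settled on the better arrangement, with the chlorine Cl3 beside the bare nitrogen N4 and the small hydrogen H6 beside the cyano group, since pressing chlorine against cyano would cost far more. Even this form looked strained to the forecaster, with Cl3 meeting the lone pair of N4 at short range, both sterically and electrostatically, and H6 pushing against the cyano carbon C8. It then weighed the relief: the wide exterior angles of a five-membered ring ease the crowding, the linear cyano group offers little bulk, and conjugation between the rings favours flatness. From that balance it judged the start to be clearly twisted, yet short of perpendicular. It set aside the distant quinolinyl group and the amino group as bystanders, apart from some small polarisation of the pyrazole. Passage through the plane, it reasoned, should demand modest splaying of the angles at C7 and C2, with Cl3 bending away from N4. It placed the barrier somewhat above ordinary single-ortho strain, as the lone-pair repulsion adds to that strain.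

The calculation now gives its answer. The measure is electronic energy in the gas phase, the zero the first minimum. The turn costs a barrier of 2.2 kcal/mol. Only one starting conformer was followed. Start and end differ by 0.1 kcal/mol and count as level. The twist of one ring against the other reads 0° at the saddle point, against about 45° before the turn and about 45° after the turn. The torsion angle C5-C7-C2-C9 is 180° at the saddle point. Where do the rings meet in the passage? Where C5 passes C6, C8···H6 closes to 2.27 Å at the saddle point; where N4 passes C9, N4···Cl3 closes to 2.89 Å at the saddle point. At the saddle point C7-C2 comes to 1.48 Å; it is 1.47 Å before the turn and 1.47 Å after the turn. The angle C7-C2-C6 stays at 118° throughout. Only this passage was computed, not the one that brings C5 past C9. Turning to the verdicts on the forecast, the guess for the barrier, 3.0 kcal/mol, lay 0.8 kcal/mol too high. On the twist at the start the forecaster said 48°, which is about 3° too wide. The last line of the answer names the standard behind these numbers. The potential stands in for ωB97M-V/def2-TZVPD.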